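The one bond that has to be made in `CC(C)(C)/[C:8]([C:6](=[OH+])[CH:1]=[CH2:7])=[CH:5]\F>>CC(C)(C)[C:8]1=[C:6](O)[CH+:1][CH2:7][C@H:5]1F` is C7-C5, and no bond is drawn as breaking. As drawn, from left to right, this step is a Nazarov cyclisation.

In the reactant, C6 carries the oxygen with its hydrogen and the formal positive charge. C6 is joined on one side to C1, which is doubly bonded to the terminal methylene carbon C7, and on the other side to C8, which bears the tert-butyl group and is doubly bonded to C5. C5 carries the fluorine and one hydrogen. The two ends of this chain, C7 and C5, are the atoms that become bonded.

The product as drawn holds a ring of five carbon atoms. Its members are C5, C7, C1, C6 and C8. C7-C1 drops to a single bond. C8-C5 drops to a single bond as well, and C6-C8 rises to a double bond. C5 keeps its fluorine and C8 its tert-butyl group, while C6 now bears a neutral hydroxyl group and the formal positive charge is drawn on C1.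

The drawing states where the atoms end up. It is silent on the height of the path between the two structures and on where along that path the new bond takes shape, and for those the calculation has to speak. The charges are IAO charges and the bond orders are of Wiberg's kind, in the IAO basis. The level is B3LYP-D3(BJ)/def2-SVP in the gas phase and the energies are given in electronic energy, unless something else is named; a barrier is counted from the minimum at the reactant end of the path.

The distance to watch throughout is the one between C7 and C5. Take these two atoms on the climb: 50% into the stretch of the path in which the bonds change, the electronic energy at B3LYP-D3(BJ)/def2-SVP in the gas phase stands at 13.3 kcal/mol above the minimum at the reactant end of the path; C7-C5 is 2.18 Å long (bond order 0.34).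

Where does the transition state lie? The transition state comes at 54% of the stretch of the path in which the bonds change. The path runs in one stage. How far has the change in the bonds come at the transition state? Judged by how far the bond change has come at the transition state, 39% (under 40% early, over 60% late), the transition state is early; the per cent of the stretch says where it lies on the way, which is another measure. How high is the barrier? The calculation finds a 13.4 kcal/mol barrier in electronic energy above the minimum at the reactant end of the path at B3LYP-D3(BJ)/def2-SVP in the gas phase. Beside it stands a 13.7 kcal/mol barrier in electronic energy above the minimum at the reactant end of the path at ωB97M-V/def2-TZVP//B3LYP-D3(BJ)/def2-SVP in the gas phase.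

Where does the change in C7-C5 reach its midpoint? C7-C5 is half changed at 61% of the stretch of the path in which the bonds change.

Turn once more to the new bond between C7 and C5: 98% into the stretch of the path in which the bonds change, the electronic energy at B3LYP-D3(BJ)/def2-SVP in the gas phase stands at 1.9 kcal/mol below the minimum at the reactant end of the path; C7-C5 is 1.59 Å long (bond order 0.91). At 98% of that stretch the path is not yet at its end: the energy there lies 4.8 kcal/mol above the minimum at the product end of the path. The step has a reaction energy of -6.7 kcal/mol in electronic energy between the minima at the two ends of the path at B3LYP-D3(BJ)/def2-SVP in the gas phase.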